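In `CCO[C@]1(C)C[C@@H:9]2[CH:6]=[CH:1][C@H:3]1[N:2]=[N:8]2>>CCO[C@]1(C)C[CH:9]=[CH:6][CH:1]=[CH:3]1.[N:8]#[N:2]`, the bonds that have to break are C9-N8 and N2-C3. The step drawn here, read from left to right, is a retro-Diels-Alder loss of dinitrogen from the bicyclic adduct of an azine and an alkene. The reactant `CCO[C@]1(C)C[C@@H:9]2[CH:6]=[CH:1][C@H:3]1[N:2]=[N:8]2` has two bridgehead carbons, C9 and C3, linked by three bridges of two atoms each. One bridge consists of N2 and N8, joined by a double bond; a second consists of C1 and C6, also joined by a double bond; the third consists of a methylene carbon and a ring carbon bearing an ethoxy group and a methyl group. Each pair of bridges makes up a six-membered ring with the bridgeheads. C9 carries one hydrogen and is bonded to C6, N8 and the methylene carbon. C3 carries one hydrogen and is bonded to C1, N2 and the carbon with the ethoxy and methyl groups. C1 and C6 carry one hydrogen each. The product side holds two separate molecules: `CCO[C@@]1(C)[CH:3]=[CH:1][CH:6]=[CH:9]C1`, a six-membered carbocycle with two double bonds, and `[N:8]#[N:2]`, dinitrogen. In the carbocycle, C9-C6 rises to a double bond, C3-C1 rises to a double bond, and C1-C6 drops to a single bond. N8-N2, a double bond in the reactant, is the triple bond of dinitrogen. The energies are electronic, in the gas phase; a reaction energy is the difference between the separate, relaxed molecules of the two sides; the geometries come from B3LYP-D3(BJ)/def2-SVP and stay the same at both levels. This step's reaction energy reads -35.9 kcal/mol at B3LYP-D3(BJ)/def2-SVP and -39.3 kcal/mol at ωB97M-V/def2-TZVP, a shift of -3.4 kcal/mol. In this class, with 538 steps counted, the median shift is -3.1 kcal/mol and eight of ten fall between -3.6 kcal/mol and -2.4 kcal/mol; among those counted, this step lies inside that span. For a further step in this class, the estimate of the reaction energy at ωB97M-V/def2-TZVP is the value at B3LYP-D3(BJ)/def2-SVP less 3.1 kcal/mol, give or take 0.7 kcal/mol (how far that span reaches from its median); what the margin covers is the shift's spread among the counted steps, not the error of either level. Worked on this step, -35.9 kcal/mol less 3.1 kcal/mol makes -39.0 kcal/mol, where ωB97M-V/def2-TZVP gives -39.3 kcal/mol, 0.3 kcal/mol away, inside the margin.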